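`FC(F)(F)Oc1ccccc1[C:10]1=[CH:3][C:2](=[O:5])[C:1](=[O:4])[O:8]1`

Which bonds change when this ring gives up carbon monoxide, and what barrier does the step have?

Let us start with what the drawing shows, where a phenyl ring bearing a trifluoromethoxy group sits on C10 and a single hydrogen sits on the neighbouring C3: `FC(F)(F)Oc1ccccc1[C:10]1=[CH:3][C:2](=[O:5])[C:1](=[O:4])[O:8]1>>FC(F)(F)Oc1ccccc1[C:10]([CH:3]=[C:2]=[O:5])=[O:8].[C-:1]#[O+:4]`. As drawn, from left to right, this step is a loss of carbon monoxide from a furan-2,3-dione to an alpha-oxoketene.

The reactant holds a five-membered ring of O8, C1, C2, C3 and C10. C1 carries O4 as a carbonyl oxygen, and C2 carries O5 as a second carbonyl oxygen. These two carbonyl carbons are adjacent, joined by C1-C2. The ring oxygen O8 links C1 to C10, and the ring's carbon-carbon double bond joins C3 to C10. On the phenyl ring, the trifluoromethoxy group stands on the carbon next to the one bonded to C10. Neither C1 nor C2 bears a hydrogen or any group outside the ring beyond its carbonyl oxygen.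

Two bonds break, and both are at C1: O8-C1 and C1-C2. C1 then has O4 as its sole partner, and C1-O4 rises to the triple bond of the separate carbon monoxide molecule. The five-membered ring is gone, and what remains is an open chain. In that chain, O8-C10 rises to a double bond, which makes C10 a ketone carbon still bearing the phenyl ring. C3-C10 drops to a single bond, and C2-C3 rises to a double bond. C3 still has its hydrogen. C2 now stands at the end of the chain with double bonds to C3 and to O5, the new ketene unit.

In this class one molecule passes through the saddle point; level, geometries and harmonic frequencies: B3LYP-D3(BJ)/def2-SVP, gas phase; both barriers count from the reactant at its lowest located minimum. The energy that vibrations keep at absolute zero, the zero-point energy, differs between starting point and saddle point: that difference is added. A correction of -2.9 kcal/mol leads from 28.8 kcal/mol in electronic energy to 25.9 kcal/mol with zero-point energy. Over 313 counted reactions of the class: a median of -2.8 kcal/mol, -3.0 kcal/mol to -2.5 kcal/mol for four in five. What to try on a further reaction of the class: take off 2.8 kcal/mol, allow a margin of 0.3 kcal/mol; at least four cases in five stayed inside that. Here: 26.0 kcal/mol with the median correction, 25.9 kcal/mol by the calculation: 0.1 kcal/mol apart, inside the margin.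

How often such an estimate holds was counted on some computed cases of the class; for further cases it may hold less often.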